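Exam question: follow the step `FC(F)[CH2:4][OH:3].C/[N:8]=[CH:9]/c1cccnc1>>FC(F)[CH:4]=[O:3].C[NH:8][CH2:9]c1cccnc1` from its structures along its path, and state which bonds change, how they are timed against one another and how high the barrier stands.

Answer: the structures come first. In `[OH:3][CH2:4]C(F)F`, C4 bears the hydroxyl oxygen O3, the hydrogen H4, a second hydrogen that stays in place, and the difluoromethyl group. H3 sits on O3. In `C/[N:8]=[CH:9]/c1cccnc1`, C9 is doubly bonded to N8 and bears one hydrogen and a pyridine ring, while N8 bears a methyl group. On the right, `[O:3]=[CH:4]C(F)F` has C4 doubly bonded to O3, with the difluoromethyl group still on C4. In `C[NH:8][CH2:9]c1cccnc1`, the former H4 sits on C9 and the former H3 on N8, and the methyl group and the pyridine ring stand where they stood. So H4 goes from C4 to C9, and H3 goes from O3 to N8. The step drawn here, read from left to right, is an uncatalysed transfer of two hydrogens from an alcohol to an imine.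

Two bonds form, H4-C9 and H3-N8. Two bonds break, H4-C4 and O3-H3. C4-O3 rises to a double bond, and C9-N8 drops to a single bond. Two things stay open from the drawing alone: where the transition state lies, and how the four bonds are timed against one another.

Two conventions apply to the numbers. The setting, unless another is named: electronic energy, B3LYP-D3(BJ)/def2-SVP, the gas phase, with a barrier measured from the complex of the two partners. The bond orders are of Wiberg's kind, in the IAO basis.

Take H3 with its neighbours O3 and N8, and H4 with its neighbours C4 and C9: 25% into the stretch of the path in which the bonds change, the electronic energy at B3LYP-D3(BJ)/def2-SVP in the gas phase stands at 29.6 kcal/mol above the complex of the two partners; H4-C9 is 1.74 Å long (bond order 0.12), H3-N8 is 1.26 Å long (0.45), H4-C4 is 1.15 Å long (0.79), O3-H3 is 1.25 Å long (0.43).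

Where does the transition state lie? The transition state comes at 45% of the stretch of the path in which the bonds change. How far have the four bonds come there? The four forming and breaking bonds have made 60% of their change in bond order at the transition state, on average: by that measure (under 40% early, over 60% late) it is central; where it lies on the way, in per cent of the stretch, is another measure. How high is the barrier? The calculation gives a barrier of 34.9 kcal/mol in electronic energy above the complex of the two partners at B3LYP-D3(BJ)/def2-SVP in the gas phase. Beside it stands a barrier of 39.9 kcal/mol in electronic energy above the complex of the two partners at ωB97M-V/def2-TZVP//B3LYP-D3(BJ)/def2-SVP in the gas phase.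

Which has come further at the transition state, the pair of bonds at H3 or the pair at H4? At the transition state, H4-C4 is less advanced than O3-H3, and H3-N8 is further along than H4-C9 at the transition state.

Do the bonds change together or one after the other? Along the path H4-C9 lags behind H3-N8, and along the path H4-C4 lags behind O3-H3. The path runs in one stage. At which place on the stretch is each of the four bonds half changed? O3-H3 is half changed at 28% of the stretch of the path in which the bonds change, and H3-N8 is half changed at 28% of that stretch. H4-C4 is half changed at 50% of that stretch, and H4-C9 is half changed at 52% of that stretch.

Look again at H4 and H3 with their neighbours C4, C9, O3 and N8: 75% into the stretch of the path in which the bonds change, the electronic energy at B3LYP-D3(BJ)/def2-SVP in the gas phase stands at 24.8 kcal/mol above the complex of the two partners; H4-C9 is 1.15 Å long (bond order 0.79), H3-N8 is 1.02 Å long (0.85), H4-C4 is 1.76 Å long (0.11), O3-H3 is 1.80 Å long (0.05). The point at 75% of that stretch is not the path's end: its energy stands 11.0 kcal/mol above the minimum at the product end of the path. The step comes with a reaction energy that comes to 13.8 kcal/mol in electronic energy between the minima at the two ends of the path at B3LYP-D3(BJ)/def2-SVP in the gas phase.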